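Let us stand where the forecaster stood. It had the structures, the bonds that change, the level and the medium, and it had no number of the calculation. We write the drawing on the board: `CC(C)/[CH:8]=[S+:1]/[O-:9].Clc1cccc([CH:4]=[CH2:7])c1>>CC(C)[C@@H:8]1[S:1][O:9][CH2:7][C@H:4]1c1cccc(Cl)c1`. As drawn, from left to right, this step is a 1,3-dipolar cycloaddition of a sulfine (a thiocarbonyl oxide) to an alkene. Partner A is `CC(C)/[CH:8]=[S+:1]/[O-:9]`, which bears S1, C8 and O9, and partner B is `[CH2:7]=[CH:4]c1cccc(Cl)c1`, which bears C4 and C7. Now we read the drawing atom by atom. C8 carries the isopropyl group and a double bond to S1, and S1 carries O9. C4 carries the aryl ring with its chlorine, and C7 is the bare methylene end of the vinyl group. Two bonds form, C8-C4 and O9-C7. C8-S1 and C4-C7 each drop to a single bond. The product holds a five-membered ring of C8, S1, O9, C7 and C4.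

The forecaster reasoned that O9 attacking C7 would leave electron deficiency or radical character on C4, and that the aryl ring could delocalize it there. Forming the carbon-carbon bond first would place that character on the bare methylene. The forecaster concluded that the oxygen-carbon bond should be clearly ahead of the carbon-carbon bond. It expected a fairly long C8-C4 distance at the transition state and a shorter O9-C7 distance. It expected that transition state to sit midway between complex and product. The forecaster judged the sulfine a reactive partner and the vinyl group unactivated but conjugated. It reasoned that bringing the two partners into the rigid ring-forming geometry would add to the free energy above the complex.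

Now we turn to the calculation, and to the two new bonds in turn. The optimised structure has a C8-C4 distance of 2.33 Å at the transition state. The forecast of 2.35 Å for C8-C4 was 0.02 Å too long, which counts as a hit. Beside it stands an O9-C7 distance of 2.01 Å. The forecast of 2.05 Å for O9-C7 was 0.04 Å too long, which counts as a hit. For comparison we note a C8-C4 distance of 1.56 Å at the product end of the path and an O9-C7 distance of 1.41 Å.

Lengths alone leave open how far the bonding has come, so we need a second measure. By bond order is meant the Wiberg bond order in the IAO basis, by charge the IAO charge, at B3LYP-D3(BJ)/def2-SVP. What do the two new bonds look like in those terms? We find C8-C4 with a bond order of 0.33 at the transition state and O9-C7 with a bond order of 0.41. For the three bonds that the partners bring along, we read C8-S1 with a bond order of 1.34, C4-C7 with a bond order of 1.45 and S1-O9 with a bond order of 1.10. Set against the whole journey, C8-C4 has made 33% of its change in bond order, and O9-C7 has made 41% of its change in bond order. The two forming bonds have made 37% of their change in bond order on average. The blind forecast that the transition state would be central does not hold: the saddle point is early. Along the path the bonds change in one stage.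

Which way does charge move between the partners? Partner B has given up 0.03 e of charge at the transition state, and partner A has taken up 0.03 e of charge at the transition state. On the orbital side of the board, the gap from the HOMO of partner B to the LUMO of partner A at B3LYP-D3(BJ)/def2-SVP, 4.6 eV, is smaller than the gap from the HOMO of partner A to the LUMO of partner B at B3LYP-D3(BJ)/def2-SVP, 5.2 eV.

We are ready for energies, and we fix their terms before writing any down. What follows is free energy (low modes after Grimme, 1 atm) at ωB97M-V/def2-TZVP on geometries from B3LYP-D3(BJ)/def2-SVP in the gas phase wherever nothing else is named, with each barrier counted from the complex of the two partners. This step's numbers are for its exo transition state, which lies above the endo one. Let us begin with the price of reaching this geometry. The electronic distortion energy of partner B at B3LYP-D3(BJ)/def2-SVP in the gas phase, 7.5 kcal/mol, is smaller than that of partner A, 14.3 kcal/mol. Across the whole step the calculation gives a reaction energy of -21.3 kcal/mol in free energy (low modes after Grimme, 1 atm) between the minima at the two ends of the path at ωB97M-V/def2-TZVP//B3LYP-D3(BJ)/def2-SVP in the gas phase.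

That leaves the height of the climb. On the geometries optimised at B3LYP-D3(BJ)/def2-SVP, the saddle point's and those of the minima on both sides, the barrier in free energy (low modes after Grimme, 1 atm) above the complex of the two partners in the gas phase comes to 20.7 kcal/mol at B3LYP-D3(BJ)/def2-SVP, 25.3 kcal/mol at B3LYP-D3(BJ)/def2-TZVP, 22.5 kcal/mol at M06-2X/6-311+G(d,p), 28.9 kcal/mol at ωB97X-D/def2-TZVP and 27.4 kcal/mol at ωB97M-V/def2-TZVP. The blind forecast of 21.5 kcal/mol for the barrier in free energy (low modes after Grimme, 1 atm) above the complex of the two partners at ωB97M-V/def2-TZVP//B3LYP-D3(BJ)/def2-SVP in the gas phase was 5.9 kcal/mol too low.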